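`C[C:7](=O)[O:4]/[CH:5]=[CH:9]\[CH:6]=[N:2]\c1ccc([N+](=O)[O-])cc1`

Same in both reactions: an acetyl group sits on O4, O4 is joined to C5, C5 to C9, C9 to C6, and C6 to the imine nitrogen N2, which carries an aryl ring. What has to happen is also shared. The acetyl carbon C7 moves from O4 to N2: N2-C7 forms and O4-C7 breaks in the same step. C6-C9 rises to a double bond, C5-O4 rises to a double bond, N2-C6 drops to a single bond and C9-C5 drops to a single bond. N2 ends as an amide nitrogen and O4 as the aldehyde oxygen on C5. Written out, the nitro member is `C[C:7](=O)[O:4]/[CH:5]=[CH:9]\[CH:6]=[N:2]\c1ccc([N+](=O)[O-])cc1>>C[C:7](=O)[N:2](c1ccc([N+](=O)[O-])cc1)/[CH:6]=[CH:9]\[CH:5]=[O:4]` and the hydrogen member is `C[C:7](=O)[O:4]/[CH:5]=[CH:9]\[CH:6]=[N:2]\c1ccccc1>>C[C:7](=O)[N:2](c1ccccc1)/[CH:6]=[CH:9]\[CH:5]=[O:4]`.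

The one difference is on the aryl ring. The nitro member has a nitro group on the ring carbon opposite the one that holds N2, and the hydrogen member has a hydrogen there. That carbon gains and loses no bond, and neither does any atom next to it. The ring stands on N2, at the opposite end of the chain from O4.

Does a group out there reach the barrier at all, and in which direction? Does it show up at N2-C7, at O4-C7, or at both?

Conventions for the energies: the level is ωB97M-V/def2-TZVP//B3LYP-D3(BJ)/def2-SVP in the gas phase and the energies are given in electronic energy, unless something else is named; a barrier is counted from the reactant at its lowest located minimum. In the calculation, from the hydrogen member to the nitro member the barrier in electronic energy above the reactant at its lowest located minimum at ωB97M-V/def2-TZVP//B3LYP-D3(BJ)/def2-SVP in the gas phase goes up by 1.7 kcal/mol, from 15.6 kcal/mol to 17.3 kcal/mol.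

Now the two transition states. The charges are IAO charges and the bond orders are of Wiberg's kind, in the IAO basis, at B3LYP-D3(BJ)/def2-SVP. The ring hangs on N2, and N2-C7 is the bond to ask about at the start. Setting the members side by side, the two members are about the same in the N2-C7 distance, the charge on N2, the charge on O4 and the charge on C7, all at the transition state. Then the breaking bond, O4-C7. The nitro member has an O4-C7 distance of 1.64 Å at the transition state of the nitro member, and the hydrogen member has an O4-C7 distance of 1.61 Å at the transition state of the hydrogen member. As for the position along the path, the transition state is central in both members.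

Where does each step end? The reaction energy in electronic energy between the separate, relaxed molecules of the two sides at ωB97M-V/def2-TZVP//B3LYP-D3(BJ)/def2-SVP in the gas phase for the nitro member, -0.4 kcal/mol, is higher than that for the hydrogen member, -1.8 kcal/mol.

Finally, the two barriers side by side: the barrier in electronic energy above the reactant at its lowest located minimum at B3LYP-D3(BJ)/def2-SVP in the gas phase for the nitro member, 14.2 kcal/mol, is higher than that for the hydrogen member, 12.9 kcal/mol.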